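Start with what is on the page: `CCC(=O)/[CH:9]=[CH:2]/[CH:1]=[CH:4]/COC[CH:8]=[CH2:5]>>CCC(=O)[C@@H:9]1[CH2:5][C@H:8]2COC[C@@H:4]2[CH:1]=[CH:2]1`. C9 carries the ethyl ketone group and stands at one end of the chain C9, C2, C1, C4. C4, at the other end, carries a methylene group joined through oxygen to a second methylene group on C8. C8 is double-bonded to C5, a bare methylene end.

Two bonds form, C4-C8 and C9-C5. C4-C8 closes a five-membered ring holding the oxygen, and C9-C5 closes a six-membered carbon ring. C1-C2 rises to a double bond, while C4-C1, C2-C9 and C8-C5 each drop to a single bond.

As drawn, from left to right, this step is an intramolecular Diels-Alder reaction.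

The saddle point and the minima on both sides were optimised at B3LYP-D3(BJ)/def2-SVP, and at the saddle point the ring fusion is trans. Every other level here is a single point on those structures. How high is the barrier at each level, and what reaction energy goes with it?

Unless something else is named, an energy here is an electronic energy at B3LYP-D3(BJ)/def2-SVP in the gas phase, and a barrier is counted from the reactant at its lowest located minimum. For this ring closure, the calculation arrives at a 23.2 kcal/mol barrier in electronic energy above the reactant at its lowest located minimum at B3LYP-D3(BJ)/def2-SVP in the gas phase. Between starting material and bicycle stands a -28.3 kcal/mol reaction energy in electronic energy between the separate, relaxed molecules of the two sides at B3LYP-D3(BJ)/def2-SVP in the gas phase.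

The first single point keeps the basis set of the geometry's own level and changes the method. There the step shows a 29.8 kcal/mol barrier in electronic energy above the reactant at its lowest located minimum at B3LYP/def2-SVP//B3LYP-D3(BJ)/def2-SVP in the gas phase. Going from B3LYP-D3(BJ)/def2-SVP to B3LYP/def2-SVP//B3LYP-D3(BJ)/def2-SVP, in electronic energy in the gas phase, raises the barrier, counted from the reactant at its lowest located minimum, by 6.6 kcal/mol. The two sides then stand at a -22.7 kcal/mol reaction energy in electronic energy between the separate, relaxed molecules of the two sides at B3LYP/def2-SVP//B3LYP-D3(BJ)/def2-SVP in the gas phase.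

What about that same functional in another basis set? The answer is a 29.5 kcal/mol barrier in electronic energy above the reactant at its lowest located minimum at B3LYP/6-31G(d)//B3LYP-D3(BJ)/def2-SVP in the gas phase. Going from B3LYP-D3(BJ)/def2-SVP to B3LYP/6-31G(d)//B3LYP-D3(BJ)/def2-SVP, in electronic energy in the gas phase, raises the barrier, counted from the reactant at its lowest located minimum, by 6.3 kcal/mol. The companion figure for the two sides is a -21.8 kcal/mol reaction energy in electronic energy between the separate, relaxed molecules of the two sides at B3LYP/6-31G(d)//B3LYP-D3(BJ)/def2-SVP in the gas phase.

Now the geometry's own functional returns with a new basis set, giving a 25.0 kcal/mol barrier in electronic energy above the reactant at its lowest located minimum at B3LYP-D3(BJ)/def2-TZVP//B3LYP-D3(BJ)/def2-SVP in the gas phase. Going from B3LYP-D3(BJ)/def2-SVP to B3LYP-D3(BJ)/def2-TZVP//B3LYP-D3(BJ)/def2-SVP, in electronic energy in the gas phase, raises the barrier, counted from the reactant at its lowest located minimum, by 1.8 kcal/mol. Starting material and bicycle are separated here by a -22.1 kcal/mol reaction energy in electronic energy between the separate, relaxed molecules of the two sides at B3LYP-D3(BJ)/def2-TZVP//B3LYP-D3(BJ)/def2-SVP in the gas phase.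

Two other functionals remain, both in that new basis set. One of them gives a 27.1 kcal/mol barrier in electronic energy above the reactant at its lowest located minimum at M06-2X/def2-TZVP//B3LYP-D3(BJ)/def2-SVP in the gas phase. Going from B3LYP-D3(BJ)/def2-SVP to M06-2X/def2-TZVP//B3LYP-D3(BJ)/def2-SVP, in electronic energy in the gas phase, raises the barrier, counted from the reactant at its lowest located minimum, by 3.9 kcal/mol. Its figure for the two sides is a -29.8 kcal/mol reaction energy in electronic energy between the separate, relaxed molecules of the two sides at M06-2X/def2-TZVP//B3LYP-D3(BJ)/def2-SVP in the gas phase.

The remaining one gives a 28.2 kcal/mol barrier in electronic energy above the reactant at its lowest located minimum at ωB97X-D/def2-TZVP//B3LYP-D3(BJ)/def2-SVP in the gas phase. Going from B3LYP-D3(BJ)/def2-SVP to ωB97X-D/def2-TZVP//B3LYP-D3(BJ)/def2-SVP, in electronic energy in the gas phase, raises the barrier, counted from the reactant at its lowest located minimum, by 5.0 kcal/mol. For the two sides it gives a -31.6 kcal/mol reaction energy in electronic energy between the separate, relaxed molecules of the two sides at ωB97X-D/def2-TZVP//B3LYP-D3(BJ)/def2-SVP in the gas phase.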